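We put the reaction on the board as drawn: `[H]/[O+]=[C:3](\C)[N:1]([C:9](N)=O)[CH2-:5]>>C/[C:3](O)=[N:1]/[CH2:5][C:9](N)=O`. Which atom's charge becomes more negative than any other's on the way to the transition state: the central nitrogen, the anionic methylene carbon, or a carbon of one of the two groups on that nitrogen?

As drawn, the reactant is a nitrogen bearing three groups: an anionic methylene, a carbamoyl group, and a protonated acetyl carbon drawn with a double bond to a cationic oxygen. In the product the carbamoyl carbon sits on the methylene. C5-C9 forms and C9-N1 breaks.

The IAO charges on the labelled atoms, at B3LYP-D3(BJ)/def2-SVP, in e, each at the reactant end of the path, at the transition state and at the product end: C5 -0.52, -0.36, -0.19; C9 0.50, 0.48, 0.43; N1 -0.04, -0.15, -0.36; C3 0.25, 0.34, 0.36.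

N1 is the central nitrogen, bonded in the reactant to all three groups, and among the labelled atoms N1 has become more negative by 0.11 e on the way to the transition state, more than any other. C5 is the methylene carbon drawn with the formal negative charge, and the largest shift toward positive charge among the labelled atoms on the way to the transition state is C5's: 0.16 e. By the transition state about half of the shift in charge on the labelled atoms has taken place.

The Wiberg bond orders (IAO basis, at B3LYP-D3(BJ)/def2-SVP) of the bonds that change (apart from the bond from C3 to its oxygen, which as drawn drops from double to single), again at the reactant end of the path, the transition state and the product end: C5-C9 0.01, 0.45, 0.95; C9-N1 0.89, 0.74, 0.01; C3-N1 1.39, 1.47, 1.80.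

C9 is the carbonyl carbon of the carbamoyl group, the atom that both of these bonds share, and among the bonds that form or break the one furthest along at the transition state is C5-C9, which forms, at 46% of its change in bond order; the one least far along is C9-N1, which breaks, at 17%. Added up over the changing bonds that end at one atom, the Wiberg orders at the reactant end of the path, at the transition state and at the product end come to: N1 (C9-N1 and C3-N1): 2.28, 2.21, 1.81, at the transition state neither lowest nor highest by as much as 0.10.

For this migration of the carbamoyl group from nitrogen to the methylene carbon, we write down from the calculation a barrier in electronic energy above the minimum at the reactant end of the path at ωB97M-V/def2-TZVP//B3LYP-D3(BJ)/def2-SVP in the gas phase that comes to 18.0 kcal/mol.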